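Read as drawn, the bonds to be made in `C/[N+:3]([CH2-:5])=[CH:6]\C#N.C/[CH:2]=[N:1]/C>>C[N:3]1[CH2:5][N:1](C)[C@H:2](C)[C@H:6]1C#N` are C6-C2 and C5-N1. The drawing shows no bond that breaks outright; C2-N1 and N3-C6 each drop to a single bond.

The dipole, `C/[N+:3]([CH2-:5])=[CH:6]\C#N`, carries a formal positive charge on N3 and a formal negative charge on C5. N3 also bears a methyl group and is doubly bonded to C6, and C6 bears the cyano group. C5 and C6 are the two ends of the dipole, with N3 as its middle atom. The imine, `C/[CH:2]=[N:1]/C`, has C2 doubly bonded to N1, and each of these two atoms bears a methyl group. Each end of the dipole has to meet one atom of the imine: C5 joins N1 and C6 joins C2. The step drawn here, read from left to right, is a 1,3-dipolar cycloaddition of an azomethine ylide to an imine.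

The product, `C[C@@H:2]1[C@@H:6](C#N)[N:3](C)[CH2:5][N:1]1C`, is a five-membered ring holding two nitrogen atoms and three carbon atoms. Its ring runs N3, C5, N1, C2, C6 and back to N3, and the methyl group from the imine's carbon and the cyano group stand on the neighbouring ring carbons C2 and C6. The transition state found for this step has the exo shape.

For the path that comes next, energies are given in electronic energy at B3LYP-D3(BJ)/def2-SVP in the gas phase and a barrier is counted from the complex of the two partners, unless something else is named. Throughout, by bond order is meant the Wiberg bond order in the IAO basis. The atoms to watch are C6 and C2 in one new bond and C5 and N1 in the other. 26% of the way along the stretch of the path in which the bonds change, the electronic energy at B3LYP-D3(BJ)/def2-SVP in the gas phase lies 5.8 kcal/mol above the complex of the two partners; C6-C2 measures 2.55 Å (bond order 0.16), C5-N1 measures 2.30 Å (0.20).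

Where does the transition state lie? The transition state is reached at 39% of the stretch of the path in which the bonds change. What do C6-C2 and C5-N1 measure at that point? 39% of the way along the stretch of the path in which the bonds change, the electronic energy at B3LYP-D3(BJ)/def2-SVP in the gas phase lies 6.9 kcal/mol above the complex of the two partners; C6-C2 measures 2.43 Å (bond order 0.27), C5-N1 measures 2.12 Å (0.34). How high is the barrier there? The calculation gives a 6.9 kcal/mol barrier above the complex of the two partners, in electronic energy at B3LYP-D3(BJ)/def2-SVP in the gas phase. Beside it stands an 8.6 kcal/mol barrier above the complex of the two partners, in electronic energy at ωB97M-V/def2-TZVP//B3LYP-D3(BJ)/def2-SVP in the gas phase. And how much of their change have the forming bonds made by then? At the transition state the two forming bonds stand, on average, at 30% of their change in bond order; under 40% counts as early and over 60% as late, so it is early; the per cent of the stretch measures something else, the place on the way. The path has a single stage.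

The same two pairs of atoms, C6 with C2 and C5 with N1, come up next. 99% of the way along the stretch of the path in which the bonds change, the electronic energy at B3LYP-D3(BJ)/def2-SVP in the gas phase lies 26.8 kcal/mol below the complex of the two partners; C6-C2 measures 1.77 Å (bond order 0.83), C5-N1 measures 1.47 Å (0.98). The point at 99% of that stretch is not the path's end: its energy stands 8.8 kcal/mol above the minimum at the product end of the path. The step has a reaction energy of -35.6 kcal/mol between the minima at the two ends of the path, in electronic energy at B3LYP-D3(BJ)/def2-SVP in the gas phase.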